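The ring in which the bonds change, five atoms at the saddle point, comes from the step `[N-:3]=[N+:1]=[O:9].COC(C[C:5]#[CH:8])OC>>COC(C[c:5]1[o:9][n:1][n:3][cH:8]1)OC`. Its atoms are O9, N1 and N3 of `[N-]=[N+]=O`, with C5 and C8 of `C#CCC(OC)OC`.

Which atoms join? Read from the drawing, O9 meets C5 and N3 meets C8. The new bonds are O9-C5 and N3-C8. N1 stands in the middle of the three-atom chain and takes no new partner. C5 carries the methylene group joined to the carbon with two methoxy groups, and C8 carries a hydrogen. The product is `COC(Cc1cnno1)OC`. The step drawn here, read from left to right, is a 1,3-dipolar cycloaddition of nitrous oxide to an alkyne.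

Where do the structures come from? The saddle point and the minima on both sides were optimised at B3LYP-D3(BJ)/def2-SVP. Single points at PBE0-D3(BJ)/def2-TZVP and ωB97M-V/def2-TZVP use those same structures. What does each of these two levels do to the barrier? And how high does the barrier stand at each of the three?

Take the shifts ahead of the barriers themselves, one level at a time. Unless the sentence names something else, read every energy as electronic energy at B3LYP-D3(BJ)/def2-SVP in the gas phase and every barrier as measured from the separated molecules. For the first of the two single points, in electronic energy in the gas phase, the change from B3LYP-D3(BJ)/def2-SVP to PBE0-D3(BJ)/def2-TZVP//B3LYP-D3(BJ)/def2-SVP raises the barrier, counted from the separated molecules, by 2.7 kcal/mol. For the second, in electronic energy in the gas phase, the change from B3LYP-D3(BJ)/def2-SVP to ωB97M-V/def2-TZVP//B3LYP-D3(BJ)/def2-SVP raises the barrier, counted from the separated molecules, by 5.5 kcal/mol.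

The barriers themselves come next, in the same order of levels, starting from the level of the geometry. In the calculation, one set of structures, the saddle point and the minima on both sides as optimised at B3LYP-D3(BJ)/def2-SVP, gives a barrier in electronic energy above the separated molecules in the gas phase of 22.4 kcal/mol at B3LYP-D3(BJ)/def2-SVP, 25.1 kcal/mol at PBE0-D3(BJ)/def2-TZVP and 27.9 kcal/mol at ωB97M-V/def2-TZVP.

One question remains: how far apart in energy do the two sides of the step lie? The calculation gives a reaction energy of -47.3 kcal/mol at B3LYP-D3(BJ)/def2-SVP in the gas phase, in electronic energy, between the separate, relaxed molecules of the two sides. The first single point yields a reaction energy of -49.1 kcal/mol at PBE0-D3(BJ)/def2-TZVP//B3LYP-D3(BJ)/def2-SVP in the gas phase, in electronic energy, between the separate, relaxed molecules of the two sides. The second yields a reaction energy of -47.3 kcal/mol at ωB97M-V/def2-TZVP//B3LYP-D3(BJ)/def2-SVP in the gas phase, in electronic energy, between the separate, relaxed molecules of the two sides.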